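`CC[c:5]1o[cH:6][cH:8][cH:1]1.O=C[C:3](F)=[CH2:7]>>CC[C@:5]12O[C@H:6]([CH:8]=[CH:1]1)[C@:3](F)(C=O)[CH2:7]2`

`Br[c:5]1o[cH:6][cH:8][cH:1]1.O=C[C:3](F)=[CH2:7]>>O=C[C@:3]1(F)[C@H:6]2O[C@:5](Br)([CH:1]=[CH:8]2)[CH2:7]1`

Read from left to right, both reactions drawn here are of one class: each is a Diels-Alder reaction.

Same in the ethyl member and the bromo member: the dienophile, a small unsaturated aldehyde in which C3 carries fluorine and the formyl group and is double-bonded to the methylene end C7. The diene in each is a furan with the ring oxygen between C5 and C6; C1 and C8 are its two inner carbons, C1 bonded to C5 and C8 bonded to C6. C6 carries hydrogen in both members. The one change sits on C5: an ethyl group in the ethyl member, a bromine atom in the bromo member. That puts the varied group directly on a reacting atom, an atom that takes on a new bond. For both reactions, two bonds form, C5-C7 and C6-C3, and no bond breaks outright. In the same step, C7-C3, C5-C1 and C8-C6 each drop to a single bond, and C1-C8 rises to a double bond. Each product is bicyclic: a six-membered carbon ring made of C5, C1, C8, C6, C3 and C7, with the oxygen bridging C5 and C6. C3 keeps its fluorine and formyl group, and the bridgehead C5 keeps the ethyl group in the ethyl member and the bromine in the bromo member.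

The energies at both levels rest on the geometries optimised at B3LYP-D3(BJ)/def2-SVP; a gap is called only where it is larger than 1.0 kcal/mol; the barriers are told in electronic energy, in the gas phase; both members' barriers are counted from the separated molecules.

At M06-2X/def2-TZVP, the ethyl member has a barrier of 18.1 kcal/mol and the bromo member one of 19.2 kcal/mol; the ethyl member's is the lower by 1.1 kcal/mol.

The barriers at ωB97M-V/def2-TZVP are 18.3 kcal/mol for the ethyl member and 19.2 kcal/mol for the bromo member; with 0.9 kcal/mol between the two, the barriers are too close to call.

Going from M06-2X/def2-TZVP to ωB97M-V/def2-TZVP, the barrier of the ethyl member moves by +0.2 kcal/mol, that of the bromo member by 0.0 kcal/mol; the gap between the two, counted as the bromo member's barrier less the ethyl member's, changes from +1.1 kcal/mol to +0.9 kcal/mol, by 0.2 kcal/mol.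

Across 3,577 counted pairs of 3,821 reactions in this class, barriers move by 0.8 kcal/mol in the median, gaps by 0.2 kcal/mol, each taken without its sign; in eight of ten pairs the gap moves by 0.3 kcal/mol at most; 1,957 of the pairs have a gap that is called at M06-2X/def2-TZVP: at ωB97M-V/def2-TZVP the order is kept in 1,832 of these, turned round in none and too close to call in 125; this pair is among those counted.

With a further pair of the class in view, the gap at M06-2X/def2-TZVP carries over to ωB97M-V/def2-TZVP as it is, within 0.3 kcal/mol in eight cases of ten; the barriers themselves move at least twice as far: 0.8 kcal/mol in the median against 0.2 kcal/mol; these numbers leave aside how near either level comes to the truth.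

With 0.2 kcal/mol, the move of this pair's gap lies within the 0.3 kcal/mol that eight of ten keep; the ethyl member has the lower barrier at M06-2X/def2-TZVP; at ωB97M-V/def2-TZVP the two are too close to call.

How often such an estimate holds was counted on some computed cases of the class; for further cases it may hold less often.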